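Which bonds change when this alkyne meets this borane, and what sits at the reacting atoms?

Let us start with the drawing, `C[C:2]#[CH:3].C[BH:1]C>>C/[CH:2]=[CH:3]/[B:1](C)C`. On the left, a methyl group sits on C2 of the alkyne, and C3, the other end of the triple bond, carries one hydrogen; B1 of the borane carries two methyl groups beside H1. The step drawn here, read from left to right, is a hydroboration of an alkyne by a free monomeric borane, boron and hydrogen adding to one side over four centres.

The left side holds two molecules, the alkyne and the borane; the right side holds one, `C/[CH:2]=[CH:3]/[B:1](C)C`, an alkene with boron at the end of its chain. Two bonds are new there: C3-B1 and C2-H1. One bond is gone: B1-H1. The bond C3-C2, triple in the alkyne, is double in the product. Boron ends up on C3, the carbon that carried one hydrogen, and H1 ends up on C2, the carbon with the methyl group. The product's double bond is drawn with that methyl group and B1 on opposite sides.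

Geometries, harmonic frequencies and energies are all computed at B3LYP-D3(BJ)/def2-SVP in the gas phase; in this class two molecules become one; both reaction energies are taken between the separate, relaxed molecules of the two sides, the reactant side's energy being taken off the product side's; 298.15 K, every species an ideal gas at 1 atm. A correction of +14.5 kcal/mol leads from this step's reaction energy of -53.4 kcal/mol in electronic energy to -38.9 kcal/mol in free energy. Two molecules end as one, so free motion has turned into vibration: the entropy term alone comes to +10.7 kcal/mol; zero-point energy and thermal enthalpy make up the other +3.8 kcal/mol of the correction. Across all classes, over 22,021 computed steps in which two molecules become one (none larger than 28 non-hydrogen atoms), the corrections centre on a median of +18.1 kcal/mol, with four in five between +16.1 kcal/mol and +19.7 kcal/mol; for a step whose class is not counted, that gives: electronic reaction energy plus 18.1 kcal/mol, margin 2.0 kcal/mol. That count is mostly of cycloadditions, though, and a whole class of any kind can lie outside its margin, often at about 15 kcal/mol. In this one class 104 steps are counted: median correction +15.4 kcal/mol, four fifths of them between +13.8 kcal/mol and +16.6 kcal/mol; the step told here stands inside that range. On a further step of the class the estimate of the reaction energy in free energy is its electronic reaction energy plus 15.4 kcal/mol, give or take 1.6 kcal/mol (how far that range reaches from its median); the margins told here describe the correction's spread, not the reaction energy's accuracy. On this step the coarser rule gives -35.3 kcal/mol against -38.9 kcal/mol computed: 3.6 kcal/mol apart, outside the coarser rule's margin of 2.0 kcal/mol. With the class known, -53.4 kcal/mol plus 15.4 kcal/mol comes to -38.0 kcal/mol, which leaves 0.9 kcal/mol to the computed -38.9 kcal/mol, inside the class's margin of 1.6 kcal/mol; here the class's rule comes nearer.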